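The phenoxy member: `[N-:5]=[N+:6]=[O:4].C[C:1](Oc1ccccc1)=[CH2:2]>>C[C@:1]1(Oc2ccccc2)[N:5]=[N:6][O:4][CH2:2]1`. The tert-butoxycarbonyl member: `[N-:5]=[N+:6]=[O:4].CC(C)(C)OC(=O)[C:1](C)=[CH2:2]>>CC(C)(C)OC(=O)[C@@:1]1(C)[N:5]=[N:6][O:4][CH2:2]1`. Read from left to right, both reactions drawn here are of one class: each is a 1,3-dipolar cycloaddition of nitrous oxide to an alkene.

One group is swapped between the two drawings, and it stands on C1. In the phenoxy member, C1 of the alkene carries a phenoxy group: an oxygen bound to C1, with a phenyl ring on that oxygen. In the tert-butoxycarbonyl member, C1 carries a carbonyl carbon, and the ester oxygen on that carbon holds a tert-butyl group. Everything else is shared. Each alkene has a methyl group on C1 and a bare methylene end at C2. The other reactant is nitrous oxide, a chain of N5, N6 and O4 with N6 in the middle. Two bonds form in each reaction: O4-C2 joins the oxygen end of nitrous oxide to the methylene end, and N5-C1 joins the terminal nitrogen to the substituted carbon. C2-C1 drops to a single bond, and so does O4-N6. The varied group therefore sits directly on a reacting atom, C1, which gains a bond to N5. Each product is a five-membered ring of C1, N5, N6, O4 and C2, with a double bond between the two nitrogens. C1 keeps its methyl group and the varied group, and no atom leaves.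

Every barrier below is an electronic energy at B3LYP-D3(BJ)/def2-SVP; the zero of both barriers is the separated molecules; each structure is the one optimised in the gas phase, and the solvent model is laid on it by a single point; at 1.0 kcal/mol or less a gap counts as too close to call. In the gas phase one finds a barrier of 27.9 kcal/mol for the phenoxy member and of 23.4 kcal/mol for the tert-butoxycarbonyl member: the tert-butoxycarbonyl member has the lower one, by 4.5 kcal/mol. The phenoxy member comes to a barrier of 27.9 kcal/mol in a conductor-like polarizable continuum model of acetonitrile, the tert-butoxycarbonyl member to one of 24.1 kcal/mol; the tert-butoxycarbonyl member's is the lower by 3.8 kcal/mol. Set against the gas phase, the conductor-like model of acetonitrile moves the phenoxy member's barrier by 0.0 kcal/mol and the tert-butoxycarbonyl member's by +0.7 kcal/mol; the gap between the two, counted as the tert-butoxycarbonyl member's barrier less the phenoxy member's, changes from -4.5 kcal/mol to -3.8 kcal/mol, by 0.7 kcal/mol. Over 107 counted pairs, made of 124 reactions of this class, the sizes of the moves have these medians: 0.4 kcal/mol for a barrier, 0.5 kcal/mol for a gap; for eight of ten gaps the move is 1.0 kcal/mol or less; 56 of the pairs have a gap that is called in the gas phase: in the conductor-like model of acetonitrile the order is kept in 54 of these, turned round in none and too close to call in 2; the count holds this pair too. If a further pair of this class is in question, the gap in the conductor-like model of acetonitrile is usually found within 1.0 kcal/mol of the gap in the gas phase; against a gap's 0.5 kcal/mol, a barrier's own median move is 0.4 kcal/mol: no more; these numbers leave aside how near the continuum model comes to the truth. For this pair the gap's move is 0.7 kcal/mol: within the 1.0 kcal/mol of eight in ten; the pair's order holds: the tert-butoxycarbonyl member has the lower barrier in the gas phase and in the conductor-like model of acetonitrile.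

How often such an estimate holds was counted on some computed cases of the class; for further cases it may hold less often.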